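`FC(F)[c:2]1[n:3][n:9][n:5](-c2ccccc2)[n:7]1`

C2-N3 and N5-N9 are the two bonds that break in `FC(F)[c:2]1[n:3][n:9][n:5](-c2ccccc2)[n:7]1>>FC(F)[C:2]#[N+:7][N-:5]c1ccccc1.[N:3]#[N:9]`.

The step drawn here, read from left to right, is a loss of dinitrogen from a 2-substituted tetrazole to a nitrile imine.

What stands on the left? One molecule, `FC(F)[c:2]1[n:3][n:9][n:5](-c2ccccc2)[n:7]1`, with a five-membered ring of one carbon and four nitrogens. Going round from C2, one meets N3, N9, N5 and N7, and N7 is joined to C2 again. The drawing puts no formal charge on any of these atoms.

What stands on the right? Two separate molecules. One is `[N:3]#[N:9]`, made of N3 and N9 alone. The other is `FC(F)[C:2]#[N+:7][N-:5]c1ccccc1`, an open chain with N7 between C2 and N5. N7 carries a positive formal charge and N5 a negative one.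

What is new on the product side? No atom pair is bonded there that stood unbonded on the left. The new features are two triple bonds as drawn: N9-N3 in the small molecule and C2-N7 in the chain.

What sits at the reacting atoms? N3, N9 and N7 bear no group. C2 carries the difluoromethyl group, whose carbon bears two fluorines and one hydrogen. N5 carries the phenyl group, bonded through one ring carbon.

The geometries come from B3LYP-D3(BJ)/def2-SVP and stay the same at both levels; each reaction energy is taken between the separate, relaxed molecules of the two sides; the comparison is of electronic energies in the gas phase.

This step's reaction energy reads 18.0 kcal/mol at B3LYP/def2-SVP and 21.5 kcal/mol at B3LYP-D3(BJ)/def2-SVP; that is a shift of +3.5 kcal/mol.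

Among the 274 steps counted for this class, the median shift is +3.6 kcal/mol, with eight of ten between +2.9 kcal/mol and +4.3 kcal/mol; among those counted, this step lies inside that span.

On a further step of the class, the estimate of the reaction energy at B3LYP-D3(BJ)/def2-SVP is the value at B3LYP/def2-SVP plus 3.6 kcal/mol, usually to within 0.7 kcal/mol, that span's farthest reach from its median; that margin is on the change of level alone.

Applied to this step, the rule turns 18.0 kcal/mol into 21.6 kcal/mol (plus 3.6 kcal/mol); at B3LYP-D3(BJ)/def2-SVP the calculation gives 21.5 kcal/mol, a gap of 0.1 kcal/mol, inside the margin.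

How often such an estimate holds was counted on some computed cases of the class; for further cases it may hold less often.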